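Let's start at the board, where you see this reaction: `[H]/N=[CH:8]/C(=C)C.[H]/N=[C:5](\C)[NH2:2]>>[H]/N=[CH:5]/C.[H]/N=[C:8](/C(=C)C)[NH2:2]`. On seeing these structures the forecaster pictured a swap between two carbons, with a hydrogen going one way and an amino group going the other.

Let's read the drawing together. Partner A is `[H]/N=[CH:8]/C(=C)C`, which bears C8 and H8, and partner B is `[H]/N=[C:5](\C)[NH2:2]`, which bears N2 and C5. On the left of the arrow C8 carries H8 and C5 carries N2; on the right the former H8 sits on C5 and N2 sits on C8. Try this yourself before reading on: cover the right side of the arrow and name the atom that must leave each carbon. What has to change? C8-H8 breaks and C5-N2 breaks, while C5-H8 forms and N2-C8 forms. Notice what stays put as well. C5 keeps its methyl group, C8 keeps its alkenyl group, and each of them has a double bond to nitrogen on both sides of the arrow. The reacting atoms C5, N2, C8 and H8 form a ring of four atoms at the transition state.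

What should such a swap cost? The forecaster reasoned that uncatalysed exchanges of four centres at carbon would be costly. The migrating hydrogen would have to sit between two carbons that were pulling at a nitrogen. The geometry should also force poor overlap of the orbitals. Then the forecaster judged the barrier by what it thought typical of a hydrogen transfer coupled with the migration of a heavy atom.

And the look of the saddle point? The forecaster reasoned that the alkenyl group would stay conjugated across the exchange and that the overall energy change would be small. With an exchange this even, the transition state should be central, with breaking and forming bonds of like length on each side. C5-N2 and C8-H8 should both be stretched in the symmetric way that a central saddle point would show.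

Now you can open the calculation. Begin with the cost of bending the molecules into place. Barriers are counted from the separated molecules; unless something else is named they are given in electronic energy, in the gas phase, at ωB97M-V/def2-TZVP//B3LYP-D3(BJ)/def2-SVP. What does each partner pay to reach the ring of four atoms, and what do the two get back from each other? The 59.7 kcal/mol of electronic energy to distort partner A, the 18.5 kcal/mol of electronic energy to distort partner B and the electronic interaction energy of -4.8 kcal/mol between them add up to the barrier of 73.4 kcal/mol in electronic energy above the separated molecules at B3LYP-D3(BJ)/def2-SVP in the gas phase. How high is the whole climb? On the geometries optimised at B3LYP-D3(BJ)/def2-SVP, the saddle point's and those of the minima on both sides, the barrier in electronic energy above the separated molecules in the gas phase comes to 73.4 kcal/mol at B3LYP-D3(BJ)/def2-SVP, 79.6 kcal/mol at M06-2X/def2-TZVP and 80.6 kcal/mol at ωB97M-V/def2-TZVP. The blind forecast of 45.0 kcal/mol for the barrier in electronic energy above the separated molecules at ωB97M-V/def2-TZVP//B3LYP-D3(BJ)/def2-SVP in the gas phase was 35.6 kcal/mol too low.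

Now the geometry, bond by bond. Take the carbon-hydrogen bond that breaks. The calculation has C8-H8 at 1.11 Å at the reactant end of the path and C8-H8 at 1.53 Å at the transition state. The forecast of 1.35 Å for C8-H8 was 0.18 Å too short. The other breaking bond is next. The optimised structure has C5-N2 at 1.37 Å at the reactant end of the path and C5-N2 at 1.51 Å at the transition state. The forecast of 1.95 Å for C5-N2 was 0.44 Å too long. What about the bonds that form? Here you find C5-H8 at 1.56 Å and N2-C8 at 1.57 Å. Compare C5-H8 at 1.11 Å at the product end of the path and N2-C8 at 1.38 Å.

Next, the electrons. The charges are IAO charges and the bond orders are of Wiberg's kind, in the IAO basis, at B3LYP-D3(BJ)/def2-SVP. Follow the travelling atom: the calculation places a charge of 0.12 e on H8 at the reactant end of the path and a charge of -0.06 e on H8 at the transition state. Stay with the carbon it leaves, where you read a charge of 0.03 e on C8 at the reactant end of the path and a charge of 0.20 e on C8 at the transition state. Which way does charge travel between the partners? Look at the frontier orbitals: the gap from the HOMO of partner A to the LUMO of partner B at B3LYP-D3(BJ)/def2-SVP, 8.0 eV, is larger than the gap from the HOMO of partner B to the LUMO of partner A at B3LYP-D3(BJ)/def2-SVP, 5.1 eV. Partner B has given up 0.20 e of charge at the transition state, and partner A has taken up 0.20 e of charge at the transition state.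

Which motion carries the system over the pass? The saddle point has a single imaginary frequency of 810i cm-1. Of the stretching of the four forming and breaking bonds in the imaginary mode, C8-H8 makes up 50%, and of the stretching of the four forming and breaking bonds in the imaginary mode, C5-H8 makes up 49%.

How far has each bond come at that point? Take the breaking bonds in turn. C8-H8 has covered 59% of the way to its product bond order at the transition state, and C5-N2 has covered 29% of the way to its product bond order. Now the forming bonds. C5-H8 has covered 37% of the way to its product bond order, and N2-C8 has covered 66% of the way to its product bond order. Now the path itself. Along the path C8-H8 and C5-H8 change together, and the path runs in two stages through a single transition state, with no minimum between them. Where does that leave the transition state? On average the four forming and breaking bonds stand at 48% of their change in bond order at the transition state. The blind forecast that the transition state would be central holds: the saddle point is central.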